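`Cl[c:2]1o[cH:7][cH:9][cH:6]1.Clc1ccccc1[CH:4]=[O:3]`

What does swapping the ethyl group on C2 for a chloro group do to this reaction?

Start with the bonds, and read them off the chloro member as drawn, `Cl[c:2]1o[cH:7][cH:9][cH:6]1.Clc1ccccc1[CH:4]=[O:3]>>Clc1ccccc1[C@H:4]1[C@H:7]2O[C@:2](Cl)([CH:6]=[CH:9]2)[O:3]1`. C7-C4 forms and C2-O3 forms, and those are the two new bonds. Alongside them, C4-O3 drops to a single bond, C7-C9 drops to a single bond, C6-C2 drops to a single bond, and C9-C6 rises to a double bond.

The ethyl member is the same reaction with one group exchanged: `CC[c:2]1o[cH:7][cH:9][cH:6]1.Clc1ccccc1[CH:4]=[O:3]>>CC[C@@:2]12O[C@@H:7]([CH:9]=[CH:6]1)[C@H:4](c1ccccc1Cl)[O:3]2`. The other molecule, `[O:3]=[CH:4]c1ccccc1Cl`, is common to both, with C4 as its carbonyl carbon and O3 as its oxygen. Now look at where the change sits. The group stands on C2, directly on a reacting atom, and C2-O3 forms at that very atom.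

That leaves three things to ask. How high is the barrier in each member? Does the balance between the two new bonds shift? Where does the step end?

For the energies, the level is ωB97M-V/def2-TZVP//B3LYP-D3(BJ)/def2-SVP in the gas phase, the energies are given in electronic energy and a barrier is counted from the separated molecules, unless something else is named. On the barrier itself, going from the ethyl member to the chloro member raises the barrier in electronic energy above the separated molecules at ωB97M-V/def2-TZVP//B3LYP-D3(BJ)/def2-SVP in the gas phase by 2.1 kcal/mol, from 19.4 kcal/mol to 21.5 kcal/mol.

Now the transition states. In each member the reacting atoms form a ring of six atoms, and each transition state is exo. Begin with C2-O3, the bond at the carbon that holds the group. Has it come as far in the chloro member as in the ethyl member? Then take C7-C4, at the other ring carbon bonded to the ring oxygen, and ask the same. To measure this, note that the bond orders are of Wiberg's kind, in the IAO basis, at B3LYP-D3(BJ)/def2-SVP. The two members are about the same in the mean share of their change in bond order that the two forming bonds have made, the share of its change in bond order that C7-C4 has made, the share of its change in bond order that C2-O3 has made and the synchronicity, all at the transition state.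

And where does the transition state stand on the path? The transition state is central in both members.

Next, the end of the step. In the products, `Clc1ccccc1[C@@H:4]1[O:3][C@@:2]2(Cl)[CH:6]=[CH:9][C@@H:7]1O2` and `CC[C@:2]12[CH:6]=[CH:9][C@H:7](O1)[C@H:4](c1ccccc1Cl)[O:3]2`, C2 holds two oxygen atoms as well as the group and C6. For the whole step, the reaction energy in electronic energy between the separate, relaxed molecules of the two sides at ωB97M-V/def2-TZVP//B3LYP-D3(BJ)/def2-SVP in the gas phase for the ethyl member, -1.3 kcal/mol, and that for the chloro member, -1.5 kcal/mol, are about the same.

One last look at the barriers, now at the method of the geometries: the barrier in electronic energy above the separated molecules at B3LYP-D3(BJ)/def2-SVP in the gas phase for the ethyl member, 19.3 kcal/mol, is lower than that for the chloro member, 20.9 kcal/mol.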